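On seeing `C[N:7](C)[CH3:2]` beside `C=C[N:3](C)C`, the forecaster thought of a carbon that would be handed from one nitrogen to another. The drawn structures say what has to change. In the reactants C2 is a methyl carbon on N7 and carries H2, and N3 bears a vinyl group and two methyl groups. In the products, `C[NH:7]C` and `C=C[N+:3]([CH2-:2])(C)C`, the former H2 sits on N7, and C2 is bonded to N3 with a formal negative charge next to a formally positive nitrogen. The bonds C2-N3 and N7-H2 form; the bonds C2-H2 and N7-C2 break.

The forecaster reasoned that the carbanionic carbon of the product has no group to stabilise it. It reasoned that charge separation of this kind would be poorly supported without a surrounding medium, and that the amine formed alongside would offer no compensation. The products were therefore expected to lie high above the reactants. From this the forecaster inferred that the transition state would be late. The new bond from C2 to N3 was expected to be largely made there, and H2 was expected to sit almost at its final distance from N7. For the barrier, the forecaster argued that N3 would be a weakened nucleophile because of its vinyl neighbour. It reasoned further that a carbon giving up a hydrogen, leaving one nitrogen and binding another would have poor overlap. The barrier should then exceed the cost of the reaction itself by some margin.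

The RGD1 data set reports no path followed from this saddle point at a DFT level; it assigned the saddle point to this reaction with a trained classifier. The saddle point and the energies are the set's: electronic energies at B3LYP-D3/TZVP in the gas phase, each side as the set optimised it, each molecule on its own. Ours, at B3LYP-D3(BJ)/def2-SVP on the set's geometries, are the bond orders (Wiberg, IAO basis) and the IAO charges.

The geometry of the saddle point comes before the energies. For the new carbon-nitrogen contact the optimised structure has C2-N3 at 1.72 Å at the transition state, and the forecast of 2.05 Å for C2-N3 is 0.33 Å longer than the calculated value. The hydrogen is the next question. The same structure shows N7-H2 at 1.68 Å; the forecast of 1.25 Å for N7-H2 is 0.43 Å shorter than the calculated value. The two bonds that break complete the geometry, with C2-H2 at 1.12 Å and N7-C2 at 2.47 Å.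

Bond orders say how much of each change is present in this one structure. On the carbon-nitrogen pair: C2-N3 has made 72% of its change in bond order, and N7-C2 has made 71% of its change in bond order. For the two bonds to hydrogen, N7-H2 has made 14% of its change in bond order, and C2-H2 has made 16% of its change in bond order. At the transition state, C2-N3 is further along than N7-H2, and at the transition state, C2-H2 is less advanced than N7-C2. The four forming and breaking bonds have made 43% of their change in bond order on average at the transition state, alongside a synchronicity of 0.57 at the transition state. As to the position of the saddle point between the two sides, the blind forecast that the transition state would be late does not hold: the saddle point is central.

The energies remain. Between reactants and products the data set has a 67.2 kcal/mol reaction energy. For the back reaction it gives a reverse barrier of 19.4 kcal/mol above the separate products. In the forward direction the calculation finds a barrier above the separate reactants that comes to 86.6 kcal/mol, and the blind forecast of 68.0 kcal/mol for the barrier lies 18.6 kcal/mol under the calculated value.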